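Which bonds are made, which bonds change, and what stands on each side of the step `FC(F)(F)[C:8]#[N+:2][O-:6].CC[C:1](C)=[S:4]>>CC[C@:1]1(C)[O:6][N:2]=[C:8](C(F)(F)F)[S:4]1`? As drawn, from left to right, this step is a 1,3-dipolar cycloaddition of a nitrile oxide to a thiocarbonyl group. Two bonds have to be made, C8-S4 and O6-C1, and no pair of bonded atoms is parted outright. What gives way is multiple bonding: S4-C1, double on the left, drops to a single bond on the right, and C8-N2, triple on the left, is a double bond on the right. Two molecules stand on the left. The nitrile oxide `[O-:6][N+:2]#[C:8]C(F)(F)F` is drawn with a formal positive charge on N2 and a formal negative charge on O6, and its C8 bears the trifluoromethyl group. The thioketone `CC[C:1](C)=[S:4]` carries a methyl and an ethyl group on C1. One molecule stands on the right, `CC[C@:1]1(C)[O:6][N:2]=[C:8](C(F)(F)F)[S:4]1`, a five-membered ring with no formal charges. Each reactant brings its own share of that ring: C8, N2 and O6 come from the nitrile oxide, C1 and S4 from the thioketone. C1 has four different substituents in the product and is drawn as a stereocentre of one configuration. Each reaction energy is the difference between the separate, relaxed molecules of the two sides: what the product side has, less what the reactant side has; the class is one in which two molecules become one; energies, geometries and harmonic frequencies alike come from B3LYP-D3(BJ)/def2-SVP, gas phase. This step's reaction energy is -46.1 kcal/mol in electronic energy and -43.2 kcal/mol with zero-point energy: a correction of +2.9 kcal/mol. Every vibration keeps some energy even at absolute zero, its zero-point energy; where two molecules join, part of their translation and rotation turns into new vibrations, which add to the product side's zero-point energy. Over all 22,029 computed steps in which two molecules become one, whatever their class, none larger than 28 non-hydrogen atoms, +4.5 kcal/mol is the median correction, and from +3.4 kcal/mol to +5.6 kcal/mol lie four in five; for a similar step of a class not counted here: add 4.5 kcal/mol to its electronic reaction energy; margin 1.1 kcal/mol. That margin comes from the classes counted, most of them cycloadditions, and holds less often outside them. The 71 steps counted for this class have their median correction at +3.1 kcal/mol, and four in five of the corrections lie between +2.5 kcal/mol and +4.1 kcal/mol; this step lies inside that range. To estimate the reaction energy with zero-point energy of a further step of this class, add 3.1 kcal/mol to its electronic reaction energy and allow 1.0 kcal/mol, that range's farthest reach from its median; it is the correction's spread that the margin measures: how accurate the reaction energy is at this level is another matter. On this step the coarser rule gives -41.6 kcal/mol against -43.2 kcal/mol computed: 1.6 kcal/mol apart, outside the coarser rule's margin of 1.1 kcal/mol. By the class's rule the estimate is -46.1 kcal/mol plus 3.1 kcal/mol, or -43.0 kcal/mol: a gap of 0.2 kcal/mol to the computed -43.2 kcal/mol, inside that rule's margin of 1.0 kcal/mol; on this step the class's rule is the closer of the two. B3LYP-D3(BJ)/def2-SVP puts this step's electronic reaction energy too high: on the same geometries ωB97M-V/def2-TZVP gives -53.6 kcal/mol.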